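`FC(F)(F)c1ccc([N:7]=[N+:9]=[N-:6])cc1.c1cc([C:3]#[CH:4])co1`

Notes for later, azide plus alkyne. Start with the drawing. On the left, the azide chain runs N7, N9, N6. N7 is bonded to a benzene ring, and the trifluoromethyl group stands para to N7 on that ring. N9 is the middle nitrogen and carries the formal plus charge; N6 is the terminal nitrogen, carries the formal minus charge and has no substituent. The other partner is a terminal alkyne: C3 bears a furan ring, attached at a ring carbon that is not next to the ring oxygen, and C4 bears the one hydrogen. The whole change as drawn is `FC(F)(F)c1ccc([N:7]=[N+:9]=[N-:6])cc1.c1cc([C:3]#[CH:4])co1>>FC(F)(F)c1ccc(-[n:7]2[n:9][n:6][c:3](-c3ccoc3)[cH:4]2)cc1`. As drawn, from left to right, this step is a 1,3-dipolar cycloaddition of an azide to an alkyne.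

Two bonds form, N7-C4 and N6-C3. Read off the right-hand side, the aryl nitrogen is joined to the hydrogen-bearing alkyne carbon, and the bare terminal nitrogen to the furan-bearing one. That is one of the two possible pairings of the azide ends with the alkyne carbons, and it is the one drawn here. The five atoms N7, N9, N6, C3 and C4 make up a new five-membered ring with three nitrogens in it. C4-C3, a triple bond on the left, is a ring bond on the right, and N9-N6 is a ring bond there too. The aryl group stays on N7, the furan stays on C3, and the hydrogen stays on C4.

Numbers now, and the convention for them: what follows is electronic energy at B3LYP-D3(BJ)/def2-SVP in the gas phase, with each barrier counted from the complex of the two partners, wherever nothing else is named. For the bonds, by bond order is meant the Wiberg bond order in the IAO basis, by charge the IAO charge. Look at the pairs N7, C4 and N6, C3: at 24% of the stretch of the path in which the bonds change, the electronic energy at B3LYP-D3(BJ)/def2-SVP in the gas phase is 20.2 kcal/mol above the complex of the two partners, with N7-C4 at 2.27 Å (bond order 0.20), N6-C3 at 2.28 Å (0.21).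

Where does the transition state lie? The transition state lies at 31% of the stretch of the path in which the bonds change. How high is the barrier? The calculation finds a 20.8 kcal/mol barrier at B3LYP-D3(BJ)/def2-SVP in the gas phase, in electronic energy, above the complex of the two partners. Beside it stands a 25.3 kcal/mol barrier at ωB97M-V/def2-TZVP//B3LYP-D3(BJ)/def2-SVP in the gas phase, in electronic energy, above the complex of the two partners. How far have the two forming bonds changed at the transition state? The two forming bonds have made 22% of their change in bond order at the transition state, on average: by that measure (under 40% early, over 60% late) it is early; where it lies on the way, in per cent of the stretch, is another measure. The path has a single stage.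

Now look again at N7-C4 and N6-C3: at 96% of the stretch of the path in which the bonds change, the electronic energy at B3LYP-D3(BJ)/def2-SVP in the gas phase is 39.5 kcal/mol below the complex of the two partners, with N7-C4 at 1.50 Å (bond order 1.12), N6-C3 at 1.43 Å (1.20). At 96% of that stretch the path is not yet at its end: the energy there lies 24.4 kcal/mol above the minimum at the product end of the path. The step has a reaction energy of -63.9 kcal/mol at B3LYP-D3(BJ)/def2-SVP in the gas phase, in electronic energy, between the minima at the two ends of the path.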